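The step as drawn: `C/[N:9]=[N+:8](\C)[N-:3]C(=O)C(F)(F)F.C/[CH:7]=[CH:1]\C>>C[N:9]1[N:8](C)[N:3](C(=O)C(F)(F)F)[C@@H:1](C)[C@H:7]1C`.

As drawn, from left to right, this step is a 1,3-dipolar cycloaddition of an azimine to an alkene.

What sits on and next to the reacting atoms? In the azimine `C/[N:9]=[N+:8](\C)[N-:3]C(=O)C(F)(F)F`, three nitrogens form a chain: N9, N8, N3. N9 carries a methyl group and is joined to N8 by a double bond. N8, the middle atom, carries a second methyl group and the formal positive charge. N3 carries the formal negative charge and a trifluoroacetyl group, bonded through its carbonyl carbon. In the alkene `C/[CH:7]=[CH:1]\C`, a double bond joins C7 and C1. Each of these two carbons holds one hydrogen and one methyl group, and the two methyl groups are drawn cis.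

Which bonds change, and between which atoms? Two bonds form: N9-C7 at one end of the nitrogen chain and N3-C1 at the other. N9-N8 drops to a single bond, and C7-C1 drops to a single bond.

What does the product look like? The structure `C[N:9]1[N:8](C)[N:3](C(=O)C(F)(F)F)[C@@H:1](C)[C@H:7]1C` is a saturated ring of five atoms, with N9, N8 and N3 in a row and C1 and C7 closing the ring between the two ends of that row. No atom in it carries a formal charge, and each ring nitrogen has three single bonds. C1 and C7 are stereocentres, each drawn with a defined configuration.

No structure was relaxed in a solvent model: each such model acts on the gas-phase geometries as they are; one level serves throughout, B3LYP-D3(BJ)/def2-SVP, and the energies are electronic; a barrier is counted from the separated molecules. This step's barrier is 4.4 kcal/mol in the gas phase and 7.2 kcal/mol in a conductor-like polarizable continuum model of toluene, and the shift is +2.8 kcal/mol. In the class as counted, 203 steps, the shift of the barrier has +2.3 kcal/mol as its median and +1.0 kcal/mol to +3.5 kcal/mol as the span of eight in ten; this step belongs to those counted and lies within that span. When a further step of the class is taken up, add 2.3 kcal/mol to its barrier in the gas phase to estimate the one in the conductor-like model of toluene, plus or minus 1.3 kcal/mol (so far does the span reach from its median); no error of a continuum model is in that margin, only the spread of the shift; more than half of the median shift is margin here (1.3 kcal/mol of 2.3 kcal/mol): the direction carries to a further step, the size much less so. Worked through for this step, 4.4 kcal/mol plus 2.3 kcal/mol equals 6.7 kcal/mol; the barrier computed in the conductor-like model of toluene is 7.2 kcal/mol; the gap, 0.5 kcal/mol, lies inside the margin; had nothing been added, 2.8 kcal/mol would lie between the two. This step's gas-phase barrier is better taken from ωB97M-V/def2-TZVP, which on the same geometries gives 12.5 kcal/mol.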